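`C[C@@H]1[C@@H](C=O)[C@:9]2(c3cccc(C#N)c3)[N:6]=[N:8][C@H:2]1[N:3]=[N:1]2`

C9 is a bridgehead carbon that carries a phenyl ring with a cyano group on it, and it is bonded to N1 and N6. The ring carbon next to it holds the formyl group. C2 is the other bridgehead, with a hydrogen of its own, and it is bonded to N3 and N8. The ring carbon next to C2 holds the methyl group. So C9 and C2 are spanned by three bridges: the azo unit N1-N3, the azo unit N8-N6, and the two saturated carbons.

The step as drawn: `C[C@@H]1[C@@H](C=O)[C@:9]2(c3cccc(C#N)c3)[N:6]=[N:8][C@H:2]1[N:3]=[N:1]2>>C[C@@H]1[C@@H](C=O)[C:9](c2cccc(C#N)c2)=[N:6][N:8]=[CH:2]1.[N:3]#[N:1]`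

The step drawn here, read from left to right, is a retro-Diels-Alder loss of dinitrogen from the bridged adduct of an azine and an alkene or allene.

C9-N1 and N3-C2 break, and N1 and N3 leave as a nitrogen molecule. C9-N6 rises to a double bond, C2-N8 rises to a double bond, N1-N3 rises to a triple bond, and N8-N6 drops to a single bond.

The forecaster reasoned that a free nitrogen molecule and a conjugated ring should come out of a rigid cage with two azo groups, so the reaction should run strongly downhill. Conjugation with the aryl ring at C9 was thought to add to this. The forecaster argued that the partner azo bridge should make this loss of nitrogen easier than from simple bicyclic azoalkanes. It thought the transition state would be a well-aligned six-electron cycle.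

Now the height of the climb. A note for later, before any numbers: unless something else is named, an energy here is an electronic energy at ωB97M-V/def2-TZVP on geometries from B3LYP-D3(BJ)/def2-SVP in the gas phase and a barrier is counted from the reactant at its lowest located minimum. The saddle point sits at a 13.6 kcal/mol barrier above the reactant at its lowest located minimum, in electronic energy at ωB97M-V/def2-TZVP//B3LYP-D3(BJ)/def2-SVP in the gas phase. As for that height, the blind forecast of 26.0 kcal/mol for the barrier in electronic energy above the reactant at its lowest located minimum at ωB97M-V/def2-TZVP//B3LYP-D3(BJ)/def2-SVP in the gas phase proved 12.4 kcal/mol too high.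

Zero-point energy is the vibrational energy that every molecule keeps even in its lowest vibrational state. Including it, the step shows an 11.8 kcal/mol barrier above the reactant at its lowest located minimum, in electronic energy with zero-point energy at ωB97M-V/def2-TZVP//B3LYP-D3(BJ)/def2-SVP in the gas phase. At B3LYP-D3(BJ)/def2-SVP in the gas phase, electronic energy with zero-point energy in place of electronic energy lowers the barrier, counted from the reactant at its lowest located minimum, by 1.8 kcal/mol. Enthalpy is next, with a 12.0 kcal/mol barrier above the reactant at its lowest located minimum, in enthalpy at ωB97M-V/def2-TZVP//B3LYP-D3(BJ)/def2-SVP in the gas phase. Moving on to free energy, the harmonic treatment brings an 11.7 kcal/mol barrier above the reactant at its lowest located minimum, in free energy (harmonic, 1 atm) at ωB97M-V/def2-TZVP//B3LYP-D3(BJ)/def2-SVP in the gas phase. The other standard state gives an 11.7 kcal/mol barrier above the reactant at its lowest located minimum, in free energy (harmonic, 1 M) at ωB97M-V/def2-TZVP//B3LYP-D3(BJ)/def2-SVP in the gas phase. Treating the low modes after Grimme brings an 11.6 kcal/mol barrier above the reactant at its lowest located minimum, in free energy (low modes after Grimme, 1 atm) at ωB97M-V/def2-TZVP//B3LYP-D3(BJ)/def2-SVP in the gas phase. That treatment in the other standard state gives an 11.6 kcal/mol barrier above the reactant at its lowest located minimum, in free energy (low modes after Grimme, 1 M) at ωB97M-V/def2-TZVP//B3LYP-D3(BJ)/def2-SVP in the gas phase. At B3LYP-D3(BJ)/def2-SVP in the gas phase, free energy (low modes after Grimme, 1 M) in place of electronic energy lowers the barrier, counted from the reactant at its lowest located minimum, by 2.0 kcal/mol.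

Now where the step leads. The step has a reaction energy of -39.6 kcal/mol between the minima at the two ends of the path, in electronic energy at ωB97M-V/def2-TZVP//B3LYP-D3(BJ)/def2-SVP in the gas phase. The same step has a reaction energy of -38.6 kcal/mol between the minima at the two ends of the path, in electronic energy at B3LYP-D3(BJ)/def2-SVP in the gas phase. It also has a reaction energy of -37.4 kcal/mol between the separate, relaxed molecules of the two sides, in electronic energy at ωB97M-V/def2-TZVP//B3LYP-D3(BJ)/def2-SVP in the gas phase. The blind forecast of -42.0 kcal/mol for the reaction energy in electronic energy between the separate, relaxed molecules of the two sides at ωB97M-V/def2-TZVP//B3LYP-D3(BJ)/def2-SVP in the gas phase proved 4.6 kcal/mol too low.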